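The two reactions are `C[CH:6]([CH3:4])[CH:7](N)[O:9]O>>C[CH:6]([O:9]O)[CH:7](N)[CH3:4]` and `C[CH:6]([CH3:4])[CH:7](N)[O:9]N>>C[CH:6]([O:9]N)[CH:7](N)[CH3:4]`. In each, the carbons C6 and C7 are joined to one another. C6 carries a methyl group besides the migrating methyl carbon C4, and C7 carries an amino group and the oxygen O9. C4 leaves C6 and goes to C7, while O9 goes the opposite way. C7-C4 forms, C6-O9 forms, C6-C4 breaks and C7-O9 breaks. The reacting atoms form a ring of four atoms at the transition state.

What is changed? Only the group on O9, a hydroxy group in `CC(C)C(N)OO` and an amino group in `CC(C)C(N)ON`. It sits directly on an atom that exchanges one bond for another.

The forecaster pictured O9 bridging both carbons with two partial bonds and drawing on its lone pairs. It reasoned that an oxygen bound to nitrogen would keep more electron density and would bridge more readily. The neighbouring nitrogen lone pair was thought to soften positive charge on the bridging oxygen. The forecaster expected the amino member to have the lower barrier, and it expected the gap to be noticeable without being a wide divergence.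

For what follows, energies are given in electronic energy at ωB97M-V/def2-TZVP//B3LYP-D3(BJ)/def2-SVP in the gas phase, unless something else is named, and a barrier is counted from the minimum at the reactant end of the path. On which member lies below the other: the blind forecast that the amino member would have the lower barrier does not hold: the barrier in electronic energy above the minimum at the reactant end of the path at ωB97M-V/def2-TZVP//B3LYP-D3(BJ)/def2-SVP in the gas phase for the amino member, 94.7 kcal/mol, is higher than that for the hydroxy member, 90.0 kcal/mol. As to the size of the difference, the blind forecast of 3.0 kcal/mol for the gap by which the amino member would lie below the other, both barriers taken in electronic energy above the minimum at the reactant end of the path at ωB97M-V/def2-TZVP//B3LYP-D3(BJ)/def2-SVP in the gas phase, came out 7.7 kcal/mol too large. From one member to the other, the barrier in electronic energy above the minimum at the reactant end of the path at ωB97M-V/def2-TZVP//B3LYP-D3(BJ)/def2-SVP in the gas phase of the hydroxy member lies 4.7 kcal/mol below that of the amino member.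

How far have the bonds at O9 come? Here by bond order is meant the Wiberg bond order in the IAO basis, by charge the IAO charge, at B3LYP-D3(BJ)/def2-SVP. In the calculation, at the transition state of the hydroxy member, C6-O9 is less advanced than C7-O9, and at the transition state of the amino member, C6-O9 is less advanced than C7-O9.

Next the bonds of the methyl carbon. The computed bond orders say that at the transition state of the hydroxy member, C7-C4 is less advanced than C6-C4, and at the transition state of the amino member, C6-C4 is further along than C7-C4. Between the two breaking bonds, at the transition state of the hydroxy member, C6-C4 is less advanced than C7-O9, and at the transition state of the amino member, C6-C4 is less advanced than C7-O9. For the forming pair, at the transition state of the amino member, C7-C4 and C6-O9 are about equally far along.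

Where along the path does the saddle point lie? The transition state is central in both members. Beyond that, the two members are about the same in the mean share of their change in bond order that the four forming and breaking bonds have made, the charge on C6, the charge on C7 and the synchronicity, all at the transition state.

What charge sits on the migrating atoms? On the oxygen, the charge on O9 at the transition state of the amino member, -0.60 e, is more negative than that at the transition state of the hydroxy member, -0.51 e. On the methyl carbon, the charge on C4 at the transition state of the amino member, -0.50 e, is more negative than that at the transition state of the hydroxy member, -0.47 e.

Where does the step end? At the product side, the reaction energy in electronic energy between the minima at the two ends of the path at ωB97M-V/def2-TZVP//B3LYP-D3(BJ)/def2-SVP in the gas phase for the amino member, 4.1 kcal/mol, and that for the hydroxy member, 3.5 kcal/mol, are about the same.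

At the level of the geometries themselves, the hydroxy member shows a barrier of 86.4 kcal/mol in electronic energy above the minimum at the reactant end of the path at B3LYP-D3(BJ)/def2-SVP in the gas phase for the hydroxy member. The amino member has a barrier of 88.2 kcal/mol in electronic energy above the minimum at the reactant end of the path at B3LYP-D3(BJ)/def2-SVP in the gas phase for the amino member.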